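In the reaction as drawn, `O=c1o[cH:4][cH:8][cH:7][cH:2]1.c1coc([CH:6]=[CH2:9])n1>>O=C1O[C@H:4]2[CH:8]=[CH:7][C@@H:2]1[C@H:6](c1ncco1)[CH2:9]2`, the six-membered ring on the left has a ring oxygen on C4 and a carbonyl carbon on C2, with C8 and C7 lying between those two atoms. In the alkene on the right, C6 bears the oxazole ring and C9 is a bare methylene end. The step drawn here, read from left to right, is a Diels-Alder reaction of a 2-pyrone with an alkene. Two bonds form, C2-C6 and C4-C9. C2-C7, C4-C8 and C6-C9 drop to single bonds and C7-C8 rises to a double bond. In the product, C2 and C4 are bridgeheads, linked through the lactone unit, through C7 and C8, and through C6 and C9.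

From these structures one would expect the oxazole to be a conjugating group with a weak effect on the rate. The forecaster reasoned that the main penalty would be the lost delocalisation of the pyrone ring. That loss should raise the barrier relative to a simple cyclic diene. The forecaster expected the reaction to remain moderately exothermic, with the gain trimmed by the same loss and by the new bicyclic bridge.

How high is the saddle point that joins these structures to the adduct? Unless the sentence names something else, read every energy as electronic energy at ωB97M-V/def2-TZVP on geometries from B3LYP-D3(BJ)/def2-SVP in the gas phase and every barrier as measured from the separated molecules. The climb comes out as a barrier of 17.6 kcal/mol above the separated molecules, in electronic energy at ωB97M-V/def2-TZVP//B3LYP-D3(BJ)/def2-SVP in the gas phase. On the height of that climb, the blind forecast of 26.0 kcal/mol for the barrier in electronic energy above the separated molecules at ωB97M-V/def2-TZVP//B3LYP-D3(BJ)/def2-SVP in the gas phase lies 8.4 kcal/mol over the calculated value.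

The next question is which kind of energy the barrier is quoted in. Zero-point energy comes in first, giving a barrier of 18.9 kcal/mol above the separated molecules, in electronic energy with zero-point energy at ωB97M-V/def2-TZVP//B3LYP-D3(BJ)/def2-SVP in the gas phase. The figure for enthalpy is a barrier of 18.3 kcal/mol above the separated molecules, in enthalpy at ωB97M-V/def2-TZVP//B3LYP-D3(BJ)/def2-SVP in the gas phase. The free energy of activation is the difference in Gibbs free energy between the saddle point and the separated reactants, the quantity that enters the rate of a step. The first free-energy value is a barrier of 32.0 kcal/mol above the separated molecules, in free energy (harmonic, 1 atm) at ωB97M-V/def2-TZVP//B3LYP-D3(BJ)/def2-SVP in the gas phase. Treating the low modes separately gives a barrier of 32.7 kcal/mol above the separated molecules, in free energy (low modes after Grimme, 1 atm) at ωB97M-V/def2-TZVP//B3LYP-D3(BJ)/def2-SVP in the gas phase. With the other standard state, the calculation arrives at a barrier of 30.1 kcal/mol above the separated molecules, in free energy (harmonic, 1 M) at ωB97M-V/def2-TZVP//B3LYP-D3(BJ)/def2-SVP in the gas phase, and with the low modes treated as well at a barrier of 30.8 kcal/mol above the separated molecules, in free energy (low modes after Grimme, 1 M) at ωB97M-V/def2-TZVP//B3LYP-D3(BJ)/def2-SVP in the gas phase.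

Turning to the level of theory, on the geometries optimised at B3LYP-D3(BJ)/def2-SVP, the saddle point's and those of the minima on both sides, the barrier in electronic energy above the separated molecules in the gas phase comes to 12.6 kcal/mol at B3LYP-D3(BJ)/def2-SVP, 22.3 kcal/mol at B3LYP/6-31G(d), 9.7 kcal/mol at PBE0-D3(BJ)/def2-SVP, 15.6 kcal/mol at ωB97X-D/def2-SVP and 17.6 kcal/mol at ωB97M-V/def2-TZVP. With B3LYP-D3(BJ)/def2-SVP as the reference, B3LYP/6-31G(d)//B3LYP-D3(BJ)/def2-SVP gives a barrier, counted from the separated molecules, that is 9.7 kcal/mol higher, in electronic energy in the gas phase. In the same comparison, with B3LYP-D3(BJ)/def2-SVP as the reference, PBE0-D3(BJ)/def2-SVP//B3LYP-D3(BJ)/def2-SVP gives a barrier, counted from the separated molecules, that is 2.9 kcal/mol lower, in electronic energy in the gas phase. Finally, with B3LYP-D3(BJ)/def2-SVP as the reference, ωB97X-D/def2-SVP//B3LYP-D3(BJ)/def2-SVP gives a barrier, counted from the separated molecules, that is 3.0 kcal/mol higher, in electronic energy in the gas phase.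

What remains is where the step leads. The path ends in a -24.1 kcal/mol reaction energy between the minima at the two ends of the path, in electronic energy at ωB97M-V/def2-TZVP//B3LYP-D3(BJ)/def2-SVP in the gas phase. The same two ends show a -16.7 kcal/mol reaction energy between the minima at the two ends of the path, in electronic energy at B3LYP-D3(BJ)/def2-SVP in the gas phase. The two sides also have a -29.7 kcal/mol reaction energy between the separate, relaxed molecules of the two sides, in electronic energy at ωB97M-V/def2-TZVP//B3LYP-D3(BJ)/def2-SVP in the gas phase. The blind forecast of -14.0 kcal/mol for the reaction energy in electronic energy between the separate, relaxed molecules of the two sides at ωB97M-V/def2-TZVP//B3LYP-D3(BJ)/def2-SVP in the gas phase lies 15.7 kcal/mol over the calculated value.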